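In `C[N+:4](C)([O-:6])[CH2:1]/[CH:8]=[CH:9]/c1cc(F)cc(F)c1>>C[N:4](C)[O:6][C@H:9](c1cc(F)cc(F)c1)[CH:8]=[CH2:1]` the bonds to be made and broken are C9-O6, which forms, and C1-N4, which breaks. As drawn, from left to right, this step is a [2,3]-Meisenheimer rearrangement of an allylic amine oxide. The reactant is neutral overall but carries a pair of formal charges on neighbouring atoms: N4 bears a positive charge and O6, bonded to it, a negative one. Besides O6, N4 carries two methyl groups and the methylene carbon C1. C1 is joined to C8, and C8 is joined to C9 by a double bond drawn trans, with C1 and the aryl group on opposite sides. C9 bears one hydrogen and a phenyl ring with two fluorine atoms, each meta to the ring carbon attached to C9. O6, N4, C1, C8 and C9 stand in an unbranched row of five atoms, with O6 and C9 at its ends. Along this row, C9-C8 drops to a single bond and C8-C1 rises to a double bond. In the product C1 is the terminal methylene end of a vinyl group on C9. N4 bears the two methyl groups and O6, and neither N4 nor O6 carries a formal charge. C9 now bears O6, C8, the aryl group and its hydrogen, and it is a stereocentre, drawn with a single configuration. Electronic energies in the gas phase, barriers from the reactant at its lowest located minimum; both levels on geometries from B3LYP-D3(BJ)/def2-SVP. At B3LYP/def2-SVP this step's barrier is 9.9 kcal/mol, at B3LYP-D3(BJ)/def2-SVP 9.1 kcal/mol: a move by -0.8 kcal/mol. In its class 91 steps are computed alike, median move -0.5 kcal/mol; eight of ten are found in the span from -1.2 kcal/mol to +0.2 kcal/mol: this step lies inside that span. A small median move, -0.5 kcal/mol: the allowance is what to mind; the B3LYP-D3(BJ)/def2-SVP barrier of a next step computed alike is estimated from its B3LYP/def2-SVP barrier by adding the class's median, and 0.7 kcal/mol is the allowance: in eight of ten cases or more a counted step stayed within the allowance. With nothing added this step's barriers at B3LYP/def2-SVP and at B3LYP-D3(BJ)/def2-SVP lie 0.8 kcal/mol apart; the sum with the median is 9.4 kcal/mol, 0.3 kcal/mol the distance left: within the allowance. This step belongs to the 91 steps counted. B3LYP-D3(BJ)/def2-SVP puts this step's barrier too low: on the same geometries ωB97M-V/def2-TZVP gives 20.1 kcal/mol.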